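Take the reaction as drawn, and read off which groups sit on or next to the reacting atoms: `COC(OC)[CH2:4][OH:5].C1C[C:8](=[O:3])C1>>COC(OC)[CH:4]=[O:5].C1C[CH:8]([OH:3])C1`. The step drawn here, read from left to right, is an uncatalysed transfer of two hydrogens from an alcohol to a carbonyl group. What is the alcohol here? Its carbon C4 bears the hydroxyl group O5-H5 and two hydrogens, one of them H4. The neighbour of C4 is an acetal carbon with two methoxy groups and one hydrogen. And the carbonyl partner? It is cyclobutanone, a ring of four carbons. Its carbonyl carbon C8 carries O3 and two ring methylene groups, and it has no hydrogen of its own. Which bonds change? H4 leaves C4 and passes to C8: H4-C4 breaks and H4-C8 forms. H5 leaves O5 and passes to O3: O5-H5 breaks and H5-O3 forms. C4-O5 rises to a double bond, and C8-O3 drops to a single bond. What stands on the right? C4 is now the aldehyde carbon of an acetal-bearing aldehyde, and C8 is the ring carbon of cyclobutanol, carrying the former H4 and the hydroxyl group O3-H5. The zero of every barrier is the separated molecules; all barriers rest on electronic energies from B3LYP-D3(BJ)/def2-SVP; no structure was relaxed in a solvent model: each such model acts on the gas-phase geometries as they are. The barrier of this step is 24.2 kcal/mol in the gas phase, 26.3 kcal/mol in a conductor-like polarizable continuum model of acetonitrile; the shift with the change of medium is +2.1 kcal/mol. Among the steps counted for the class, 249 in all, the shifts centre on a median of +2.4 kcal/mol, with eight of ten inside +1.7 kcal/mol to +3.0 kcal/mol; this step belongs to those counted and lies within that span. With a further step of the class in view, the estimate of the barrier in the conductor-like model of acetonitrile is the value in the gas phase plus 2.4 kcal/mol; the margin on that is 0.7 kcal/mol (so far does the span reach from its median); the margin is on the shift alone, not on how true the continuum model is. With this step's own numbers the rule reads 24.2 kcal/mol plus 2.4 kcal/mol, or 26.6 kcal/mol, beside 26.3 kcal/mol computed in the conductor-like model of acetonitrile, a distance of 0.3 kcal/mol, inside the margin; the barrier in the gas phase, left as it is, lies 2.1 kcal/mol from the value computed in the conductor-like model of acetonitrile. This step's gas-phase barrier is better taken from ωB97M-V/def2-TZVP, which on the same geometries gives 32.8 kcal/mol.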